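`C[C@H:9]1[CH-:7][C:1](=[CH2:8])[N@H+:6]1O`

The bonds that have to change as drawn are N6-C9 and C7-C9: `C[C@H:9]1[CH-:7][C:1](=[CH2:8])[N@H+:6]1O>>C/[CH:9]=[CH:7]/[C:1](=[CH2:8])[NH:6]O`. A carbon-nitrogen bond breaks and a carbon-carbon single bond becomes a double bond: this pattern the step shares with the other members of its class, steps that start from one molecule, all from a public data set, all recomputed at one level. For the class it counts which bonds change and which of them share an atom, nothing else in the molecule; no member has more than 10 non-hydrogen atoms.

The reactant is a four-membered ring of N6, C1, C7 and C9, with one nitrogen and three carbons. N6 is drawn as a cationic centre: it carries a hydroxy group and one hydrogen, and its ring bonds run to C1 and C9. C1 is a ring carbon that carries no hydrogen, and it bears the exocyclic methylene end C8 through a double bond. C7 is the ring carbon between C1 and C9, and it carries one hydrogen and the formal negative charge. The molecule as a whole is neutral, with its two formal charges on N6 and C7. C9 carries one hydrogen and the methyl group, and the drawing gives it a defined configuration, as it does N6. In the step, N6-C9 breaks and C7-C9 rises to a double bond. The product `[CH2:8]=[C:1](/[CH:7]=[CH:9]/C)[NH:6]O` is an open chain, and the new double bond is drawn trans. It is a diene running through C8, C1, C7 and C9. N6 is now a neutral nitrogen attached to C1, bearing the hydroxy group and one hydrogen. C7 is a neutral alkene carbon, and C9 is its alkene partner bearing the methyl group.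

Both barriers count from the minimum at the reactant end of the path, at B3LYP-D3(BJ)/def2-SVP, with geometries and harmonic frequencies of that level, as an ideal gas at 298.15 K and 1 atm; in this class one molecule passes through the saddle point. The Gibbs free energy of activation is the electronic barrier plus the changes in zero-point energy and thermal enthalpy, plus the entropy term, which is minus the temperature times the change in entropy. This step's barrier is 10.4 kcal/mol in electronic energy and 9.0 kcal/mol in free energy: a correction of -1.4 kcal/mol. By itself the entropy term is -0.3 kcal/mol: on one molecule's way to the saddle point, translation and nearly all rotation stay as they were. Counted over 74 of the class's steps, the correction has a median of -1.0 kcal/mol; the middle four fifths reach from -1.6 kcal/mol to -0.5 kcal/mol; the step told here lies inside that range. With 1.0 kcal/mol taken off, the electronic barrier met the barrier in free energy within 0.6 kcal/mol in at least four of five counted steps; the same serves for a further step of the class. What the median correction gives here, 9.4 kcal/mol, misses the computed 9.0 kcal/mol by 0.4 kcal/mol: inside the margin.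

How often such an estimate holds was counted on some computed cases of the class; for further cases it may hold less often.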